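What could the forecaster see? It had the structures, the bonds that change, the level, the medium and the question asked; of the calculation's numbers it had nothing. So the structures have to come first. The step as drawn is `COC(=O)[N-:4][N+:3](C)=[CH2:8].Fc1ccccc1[C:5]#[CH:9]>>COC(=O)[N:4]1[N:3](C)[CH2:8][C:5](c2ccccc2F)=[CH:9]1`. As drawn, from left to right, this step is a 1,3-dipolar cycloaddition of an azomethine imine to an alkyne. Partner A is `[CH2:8]=[N+:3](C)[N-:4]C(=O)OC`, which bears N3, N4 and C8, and partner B is `[CH:9]#[C:5]c1ccccc1F`, which bears C5 and C9. What can be read off the drawing? Two bonds form, C8-C5 and N4-C9. C8-N3 drops to a single bond, and C5-C9 is drawn triple on the left and double on the right. The drawn product holds a five-membered ring.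

What can be reasoned from that alone? The forecaster reasoned that two molecules combining would pay a large entropy cost. It reasoned that the acylated dipole would be a tempered one, and it inferred a figure for the free-energy barrier from those two points. The forecaster expected C8-C5 to be the more advanced forming bond because the aryl ring on C5 should stabilize any partial charge developing there. N4-C9 should trail because the ester on N4 would make the nitrogen a sluggish nucleophile and the terminal carbon C9 would lack activation. The forecaster expected both new bonds to be still long at the saddle point, with N4-C9 the longer one. The forecaster judged the transition state to be central.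

Each of these claims needs its own number. How far apart are the reacting ends at the saddle point? The optimised structure has C8-C5 measuring 2.28 Å at the transition state. The forecast of 2.18 Å for C8-C5 proved 0.10 Å too short, which counts as a hit. The other new bond shows N4-C9 measuring 2.20 Å. The forecast of 2.42 Å for N4-C9 proved 0.22 Å too long. The guess that N4-C9 would be the longer of the two new bonds does not hold. A distance needs a yardstick, and the finished ring supplies one, with C8-C5 measuring 1.53 Å at the product end of the path and N4-C9 measuring 1.39 Å.

A second measure comes next. Bond orders are Wiberg bond orders in the IAO basis, at B3LYP-D3(BJ)/def2-SVP. The forming bonds carry C8-C5 with a bond order of 0.29 at the transition state and N4-C9 with a bond order of 0.29. The bonds drawn as multiple stand at this point as C8-N3 with a bond order of 1.43 and C5-C9 with a bond order of 2.47. Set against the whole path, C8-C5 stands at 29% of its change in bond order, and N4-C9 stands at 25% of its change in bond order. The two forming bonds have made 27% of their change in bond order on average. The balance between the two bonds comes out as a synchronicity of 0.94 at the transition state. At the transition state, C8-C5 and N4-C9 are about equally far along. The blind forecast that the transition state would be central does not hold: the transition state is early.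

What, then, does reaching this point cost? Unless something else is named, an energy here is a free energy (low modes after Grimme, 1 atm) at ωB97M-V/def2-TZVP on geometries from B3LYP-D3(BJ)/def2-SVP in the gas phase and a barrier is counted from the separated molecules. The first thing to know is where the price goes. The 13.9 kcal/mol of electronic energy to distort partner A, the 9.6 kcal/mol of electronic energy to distort partner B and the electronic interaction energy of -19.8 kcal/mol between them add up to the barrier of 3.7 kcal/mol in electronic energy above the separated molecules at B3LYP-D3(BJ)/def2-SVP in the gas phase. Which pair of frontier orbitals stands closer? The gap from the HOMO of partner A to the LUMO of partner B at B3LYP-D3(BJ)/def2-SVP, 4.9 eV, is smaller than the gap from the HOMO of partner B to the LUMO of partner A at B3LYP-D3(BJ)/def2-SVP, 5.2 eV. And what does the whole step deliver? Across it the calculation has a reaction energy that comes to -46.1 kcal/mol in free energy (low modes after Grimme, 1 atm) between the separate, relaxed molecules of the two sides at ωB97M-V/def2-TZVP//B3LYP-D3(BJ)/def2-SVP in the gas phase.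

One question remains, and it is the height of the free-energy barrier. How much does that height depend on the method? Keeping the structures of the saddle point and of the minima on both sides as B3LYP-D3(BJ)/def2-SVP gave them, the barrier in free energy (low modes after Grimme, 1 atm) above the separated molecules in the gas phase is 18.5 kcal/mol at B3LYP-D3(BJ)/def2-SVP, 26.9 kcal/mol at B3LYP/6-31G(d), 23.7 kcal/mol at M06-2X/def2-TZVP, 20.9 kcal/mol at PBE0-D3(BJ)/def2-TZVP and 22.5 kcal/mol at ωB97M-V/def2-TZVP. The blind forecast of 25.0 kcal/mol for the barrier in free energy (low modes after Grimme, 1 atm) above the separated molecules at ωB97M-V/def2-TZVP//B3LYP-D3(BJ)/def2-SVP in the gas phase proved 2.5 kcal/mol too high.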